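On seeing `C[O:5][CH3:2]` and `N/[CH:7]=[CH:4]\N`, the forecaster thought of a four-centre addition of the ether to the carbon-carbon double bond. The drawn structures show what has to change. In the reactants, C2 is a methyl carbon bonded to O5, and C4 and C7 are the two alkene carbons, each bearing an amino group. In the product `C[O:5][C@H:7](N)[C@@H:4]([CH3:2])N`, the methyl carbon sits on C4 and the methoxy oxygen on C7. Between the two pictures C2-C4 forms, O5-C7 forms, and C2-O5 breaks. The reacting atoms C2, O5, C7 and C4 make a ring of four atoms at the transition state.

The forecaster reasoned that nothing in the structures would help such an exchange, neither a catalyst nor a charge. It reasoned that the methyl group would have to be pulled off a strong carbon-oxygen bond, and that the orbitals of a tight four-membered ring could overlap only poorly. A heavy intrinsic penalty was therefore expected. The forecaster argued that the two amino groups should soften this penalty. In the forecaster's view C4 would act as a nucleophile toward C2, and the amino nitrogen next to C7 would stabilise positive charge developing there. The forecaster concluded that the barrier should come down against that of a plain alkene, but that the methyl transfer would remain demanding.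

For the geometry, the forecaster pictured a polar arrangement with uneven bond formation. It reasoned that C2-C4 should stand between a full bond and a mere contact. It expected O5-C7 to be the longer of the two forming bonds, since O5 was thought to be only weakly associated with C7. With one new bond advanced and the other not, the forecaster judged that the transition state would be central.

The geometry of the saddle point comes next. The calculation gives 2.19 Å for C2-C4 and 2.17 Å for O5-C7 and 2.04 Å for C2-O5 at the transition state. How much bonding goes with these distances needs a definition: by bond order is meant the Wiberg bond order in the IAO basis, by charge the IAO charge, at B3LYP-D3(BJ)/def2-SVP on the data set's geometries. The calculation gives a bond order of 0.46 for C2-C4 at the transition state, a bond order of 0.24 for O5-C7 and a bond order of 0.45 for C2-O5. The former double bond shows a bond order of 1.31 for C4-C7. On how far the two forming bonds have come: C2-C4 has made 45% of its change in bond order, and O5-C7 has made 25% of its change in bond order. For the breaking bond, C2-O5 has made 55% of its change in bond order. On the two bonds to oxygen: at the transition state, C2-O5 is further along than O5-C7. Over the whole ring, on average the three forming and breaking bonds stand at 42% of their change in bond order at the transition state. The charges speak to the polar picture: the calculation gives a charge of -0.13 e on C4 and a charge of 0.10 e on C7, alongside a charge of -0.53 e on O5 and a charge of -0.27 e on C2.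

The remaining question is how high the saddle point stands. On the convention: energies are given in electronic energy at B3LYP-D3/TZVP in the gas phase, unless something else is named, and a barrier is counted from the separate reactants, each as the data set optimised it on its own. The saddle point and the energies, at B3LYP-D3/TZVP, come from the RGD1 data set, which assigned the saddle point to this reaction with a trained classifier and reports no path followed from it at a DFT level; ours, on the data set's geometries, are the bond orders and charges, at B3LYP-D3(BJ)/def2-SVP. For the forward direction the calculation gives a 73.4 kcal/mol barrier in electronic energy at B3LYP-D3/TZVP in the gas phase (above the separate reactants, each as the data set optimised it on its own). The balance between the two sides is a reaction energy of -25.9 kcal/mol in electronic energy at B3LYP-D3/TZVP in the gas phase (between the molecules of the two sides, each as the data set optimised it on its own). For the way back the calculation gives a reverse barrier in electronic energy at B3LYP-D3/TZVP in the gas phase (above the product as the data set optimised it on its own) that comes to 99.3 kcal/mol.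

The verdicts can now be set down item by item. On the carbon-carbon distance: the blind forecast of 2.15 Å for C2-C4 at the transition state came out 0.04 Å too short, which counts as a hit. On the oxygen-carbon distance: the forecast of 2.30 Å for O5-C7 came out 0.13 Å too long, which counts as a hit. On the position of the saddle point: the blind forecast that the transition state would be central holds: the transition state is central. On the height of the barrier: the blind forecast of 48.0 kcal/mol for the barrier in electronic energy at B3LYP-D3/TZVP in the gas phase (above the separate reactants, each as the data set optimised it on its own) came out 25.4 kcal/mol too low.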